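One group is changed between two five-membered rings: fluoro in `C[C:2]1=[C:4](F)[CH2:1][S:7](=O)(=O)[CH2:8]1` and tert-butyl in `C[C:2]1=[C:4](C(C)(C)C)[CH2:1][S:7](=O)(=O)[CH2:8]1`. It sits on C4, a ring carbon double-bonded to C2, and C2 carries a methyl group. In the step S7 leaves with its two oxygens as sulfur dioxide: C1-S7 and C8-S7 break, C1-C4 rises to a double bond, C2-C8 rises to a double bond, and C4-C2 drops to a single bond. C4 has no bond to sulfur. It is a neighbour of C1, and C1 holds one of the two breaking bonds. C8, which holds the other, is a neighbour of C2.

Two questions are open. How high is the barrier with each group on C4? And how do the two breaking bonds, the one beside C4 and the one across the ring, stand at the transition state in each member?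

Start with the barrier. What follows is electronic energy at ωB97M-V/def2-TZVP on geometries from B3LYP-D3(BJ)/def2-SVP in the gas phase wherever nothing else is named, with each barrier counted from the reactant at its lowest located minimum. In the calculation, from the fluoro member to the tert-butyl member the barrier in electronic energy above the reactant at its lowest located minimum at ωB97M-V/def2-TZVP//B3LYP-D3(BJ)/def2-SVP in the gas phase goes up by 2.9 kcal/mol, from 33.9 kcal/mol to 36.8 kcal/mol. For the same pair, the barrier in electronic energy above the reactant at its lowest located minimum at B3LYP-D3(BJ)/def2-SVP in the gas phase for the fluoro member, 20.0 kcal/mol, is lower than that for the tert-butyl member, 22.1 kcal/mol.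

That leaves the transition states, and with them the bonds to sulfur. Bond orders are Wiberg bond orders in the IAO basis, at B3LYP-D3(BJ)/def2-SVP. The changed group stands on C4, and C1 is its neighbour. The bond to ask about next is C1-S7. How far has it come in each member? The share of its change in bond order that C1-S7 has made at the transition state of the tert-butyl member, 63%, is larger than that at the transition state of the fluoro member, 49%.

C8-S7 starts from the carbon next to C2, on the other side of the ring. How far has this bond come? The share of its change in bond order that C8-S7 has made at the transition state of the tert-butyl member, 44%, is smaller than that at the transition state of the fluoro member, 56%.

What of the two bonds taken as a pair? The mean share of their change in bond order that the two breaking bonds have made at the transition state of the fluoro member, 52%, and that at the transition state of the tert-butyl member, 54%, are about the same. As for the place of the saddle point on the path, the transition state is central in both members. How evenly do the two bonds change? In the optimised structures, the synchronicity at the transition state of the tert-butyl member, 0.82, is smaller than that at the transition state of the fluoro member, 0.93.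

Where does the step end, once the diene and sulfur dioxide have separated? The reaction energy in electronic energy between the separate, relaxed molecules of the two sides at ωB97M-V/def2-TZVP//B3LYP-D3(BJ)/def2-SVP in the gas phase for the tert-butyl member, 19.3 kcal/mol, is higher than that for the fluoro member, 15.1 kcal/mol.

Does the share of C8-S7 go along with the barrier in this pair? In this pair the lower barrier in electronic energy above the reactant at its lowest located minimum at ωB97M-V/def2-TZVP//B3LYP-D3(BJ)/def2-SVP in the gas phase goes with the larger share of its change in bond order that C8-S7 has made at the transition state.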